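`CCC(=O)[C:3](=[O:9])[CH:2]=[C:1]=[O:10].C1C[C:5](=[O:6])C1>>CCC(=O)[C:3]1=[CH:2][C:1](=[O:10])[O:6][C:5]2(CCC2)[O:9]1`

`FC(F)(F)[C:3]([CH:2]=[C:1]=[O:10])=[O:9].C1C[C:5](=[O:6])C1>>FC(F)(F)[C:3]1=[CH:2][C:1](=[O:10])[O:6][C:5]2(CCC2)[O:9]1`

The two reactions shown share their class: either one, taken from left to right as drawn, is a [4+2] cycloaddition of an alpha-oxoketene with a carbonyl compound to a 1,3-dioxin-4-one.

Both reactions take the same cyclobutanone on the left-hand side, with its carbonyl carbon C5 and its carbonyl oxygen O6. Both also take a chain in which the ketone carbon C3, carrying O9, is joined to C2, and C2 is joined to the ketene carbon C1, carrying O10. The right-hand side of each reaction is one molecule, and it holds a new six-membered ring that shares one carbon with the cyclobutane ring. Two bonds form in the propanoyl member and the trifluoromethyl member alike: O9-C5 and C1-O6. C3-C2 rises to a double bond. O9-C3 drops to a single bond, C2-C1 drops to a single bond and C5-O6 drops to a single bond. None of the bonds is gone altogether. The one group changed stands on C3: the propanoyl member has a propanoyl group there, bound through its carbonyl carbon, and the trifluoromethyl member has a trifluoromethyl group, bound through its carbon. On the left-hand side C3 is the ketone carbon, and on the right-hand side it is a ring atom. On both sides the group sits directly on an atom whose bonds change, one atom away from O9.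

Structures are not part of the comparison: reactants and products are those optimised at B3LYP-D3(BJ)/def2-SVP for both levels; one definition serves both members: right-hand side less left-hand side, taken between the separate, relaxed molecules of the two sides; the reaction energies compared are electronic ones, for the gas phase; which member has the lower, that is the more negative, reaction energy is said only for differences above 1.0 kcal/mol.

For the reaction energy at M06-2X/def2-TZVP the calculation returns -27.1 kcal/mol for the propanoyl member and -30.9 kcal/mol for the trifluoromethyl member: the trifluoromethyl member is lower in reaction energy by 3.8 kcal/mol.

At ωB97M-V/def2-TZVP, -25.2 kcal/mol is computed as the reaction energy of the propanoyl member, -29.1 kcal/mol as that of the trifluoromethyl member; the trifluoromethyl member's reaction energy is the lower of the two, by 3.9 kcal/mol.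

Run the trifluoromethyl member's reaction forwards and the propanoyl member's backwards, on paper: the energy of that exchange is the trifluoromethyl member's reaction energy less the propanoyl member's.

From M06-2X/def2-TZVP to ωB97M-V/def2-TZVP, +1.9 kcal/mol is the shift of the propanoyl member's reaction energy and +1.8 kcal/mol that of the trifluoromethyl member's; the difference reads -3.8 kcal/mol at M06-2X/def2-TZVP and -3.9 kcal/mol at ωB97M-V/def2-TZVP and so changes by 0.1 kcal/mol.

From 470 reactions of this class 828 pairs were formed and counted: the median sizes are 1.9 kcal/mol for the shift of a reaction energy and 0.3 kcal/mol for the change of a difference; in eight pairs out of ten the change stays at 0.5 kcal/mol or less; for the 571 pairs that can be ranked at M06-2X/def2-TZVP, the ranking at ωB97M-V/def2-TZVP is the same in 531, reversed in none and too close to call in 40; this pair is one of the pairs counted for the class.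

In the case of one more pair from this class, carry the difference at M06-2X/def2-TZVP over unchanged; eight times out of ten the difference at ωB97M-V/def2-TZVP lies within 0.5 kcal/mol of that; the ranking is kept in 531 of 571 ranked pairs; single reaction energies are shifted at least twice as much, 1.9 kcal/mol against 0.3 kcal/mol in the median; the accuracy of either level is not what these counts test.

The rule, applied to this pair, misses by 0.1 kcal/mol, within the 0.5 kcal/mol allowed; at M06-2X/def2-TZVP as at ωB97M-V/def2-TZVP, the lower reaction energy belongs to the trifluoromethyl member.

How often such an estimate holds was counted on some computed cases of the class; for further cases it may hold less often.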